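How high is the climb for this step? Here it is as drawn: `C1CCC(C[C@:2]2([Cl:8])[N:3]=[N:1]2)C1>>C1CCC(C[C:2][Cl:8])C1.[N:3]#[N:1]`.

The step drawn here, read from left to right, is a loss of dinitrogen from a diazirine to a carbene.

Start with what you can read off the drawing. The molecule on the left holds a three-membered ring and, joined to it through a methylene group, a five-membered ring of carbons. The small ring is made of C2, N3 and N1, with a double bond between the two nitrogens. C2 also carries the chlorine Cl8 and the methylene group. What has to happen? Two bonds break, C2-N3 and C2-N1, and N3-N1 rises to a triple bond in the departing dinitrogen. No bond of the five-membered ring changes in the drawing.

That leaves you with some open questions. How stretched are the two breaking bonds at the saddle point? How far has each one come? Where does that point lie between reactant and product?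

Begin with the intact ring. The calculation has C2-N3 measuring 1.45 Å at the reactant end of the path and C2-N1 measuring 1.45 Å. Now move to the saddle point, where the optimised structure has C2-N3 at 1.76 Å and C2-N1 at 2.06 Å at the transition state.

Lengths are one measure; how far has each bond come in electronic terms? By bond order is meant the Wiberg bond order in the IAO basis, by charge the IAO charge, at B3LYP-D3(BJ)/def2-SVP. Look at the two breaking bonds side by side. The bond order of C2-N1 at the transition state, 0.52, is smaller than that of C2-N3, 0.64. Put as progress, C2-N3 stands at 34% of its change in bond order at the transition state, and C2-N1 stands at 47% of its change in bond order. What of the pair as a whole? The two breaking bonds have made 41% of their change in bond order on average, and the calculation assigns them a synchronicity of 0.84 at the transition state. The chlorine belongs in this picture too, with a bond order of 1.14 for Cl8-C2 at the transition state.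

And the atom that stays behind? What happens to the charge on C2 as the nitrogens pull away? The path starts with C2 with a charge of 0.16 e at the reactant end of the path and arrives at C2 with a charge of -0.05 e at the transition state.

So where on the path are you? This is a central transition state. What about the path as a whole, does it pause anywhere? Along the path the bonds change in one stage.

Now you can return to the opening question, and for that you need to know how the energies are counted. Barriers are counted from the reactant at its lowest located minimum; unless something else is named they are given in electronic energy, in the gas phase, at ωB97M-V/def2-TZVP//B3LYP-D3(BJ)/def2-SVP. For this step the calculation gives a 36.1 kcal/mol barrier in electronic energy above the reactant at its lowest located minimum at ωB97M-V/def2-TZVP//B3LYP-D3(BJ)/def2-SVP in the gas phase. And where does the step end, once the dinitrogen has gone? The two sides are separated by a reaction energy in electronic energy between the separate, relaxed molecules of the two sides at ωB97M-V/def2-TZVP//B3LYP-D3(BJ)/def2-SVP in the gas phase that comes to 9.5 kcal/mol.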